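`C[C@:7]1([N+](=O)[O-])[CH:9]=[CH:6][CH2:5]1>>C/[C:7]([N+](=O)[O-])=[CH:9]\[CH:6]=[CH2:5]`

`CC(C)(C)O[C@:7]1(C)[CH:9]=[CH:6][CH2:5]1>>CC(C)(C)O/[C:7](C)=[CH:9]/[CH:6]=[CH2:5]`

The two reactions drawn here belong to one class: read from left to right, each is an electrocyclic ring opening of a cyclobutene.

The single change between the two structures is the group on C7: a nitro group, bonded through nitrogen, in the nitro member, and a tert-butoxy group, bonded through oxygen, in the tert-butoxy member. Each reactant is a cyclobutene, a four-membered carbon ring holding one double bond. Going round the ring in either member: C7, then C9, then C6, then C5, and back to C7. C9-C6 is the ring double bond and C5 is a methylene carbon. C7 has no hydrogen: besides its two ring bonds it carries a methyl group and the varied group. The bond changes are the same in both members. C7-C5 breaks, and that opens the ring. C9-C6 drops to a single bond, while C7-C9 and C6-C5 each rise to a double bond. No bond forms between atoms that start out unbonded. The varied group sits directly on a reacting atom: C7 is one end of the breaking bond. Each product is an open-chain conjugated diene, its chain running C5, C6, C9, C7, with C5 as the methylene end and the methyl group and the varied group both on C7.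

The level and the medium stay the same throughout: B3LYP-D3(BJ)/def2-SVP, in the gas phase; two barriers that lie 1.0 kcal/mol or less apart count as too close to call; the geometries come from B3LYP-D3(BJ)/def2-SVP for both kinds of energy, the harmonic frequencies from the same level; the two barriers have the same kind of zero: the reactant at its lowest located minimum; the zero-point-corrected energy is the electronic energy plus the zero-point energy of the harmonic vibrations.

In electronic energy, the nitro member has a barrier of 35.2 kcal/mol and the tert-butoxy member one of 24.6 kcal/mol, a gap of 10.6 kcal/mol with the tert-butoxy member as the lower.

The nitro member comes to a barrier of 33.6 kcal/mol in the zero-point-corrected energy, the tert-butoxy member to one of 23.1 kcal/mol; between the two lies a gap of 10.5 kcal/mol, the tert-butoxy member being the lower.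

The nitro member's barrier moves by -1.6 kcal/mol from electronic energy to the zero-point-corrected energy, the tert-butoxy member's by -1.5 kcal/mol; the gap, the tert-butoxy member's barrier less the nitro member's, goes from -10.6 kcal/mol to -10.5 kcal/mol: a move of 0.1 kcal/mol.

Across 177 counted pairs of 120 reactions in this class, a gap moves by 0.1 kcal/mol in the median where a barrier moves by 1.8 kcal/mol (sizes alone), and by 0.3 kcal/mol or less in eight pairs of ten; among the 110 pairs with a called gap in electronic energy the order is the same in the zero-point-corrected energy for 109, the other way round for none and too close to call for 1; this pair is among those counted.

As for a further pair of this class, the estimate of the gap in the zero-point-corrected energy is the gap in electronic energy, to within 0.3 kcal/mol in eight cases of ten; a barrier by itself moves by 1.8 kcal/mol in the median, at least twice as far as a gap (0.1 kcal/mol); how true the harmonic treatment is lies outside these numbers.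

The gap of this pair moves by 0.1 kcal/mol, which lies within the 0.3 kcal/mol that covers eight cases of ten; the pair's order holds: the tert-butoxy member has the lower barrier in electronic energy and in the zero-point-corrected energy.

How often such an estimate holds was counted on some computed cases of the class; for further cases it may hold less often.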